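The bonds to be made and changed can be read off the labels of this step: `CO/[C:4]([CH:6]=[CH2:7])=[CH:9]\COC/[CH:3]=[CH:8]/OC>>CO[C:4]1=[CH:6][CH2:7][C@@H:8](OC)[C@@H:3]2COC[C@H:9]12`. The step drawn here, read from left to right, is an intramolecular Diels-Alder reaction. Two bonds have to be made, C7-C8 and C9-C3. No bond has to be broken outright; the other changes are in the order of four carbon-carbon bonds. The reactant is a single open chain that carries both reacting parts. One part is the diene, the four carbons C7, C6, C4 and C9, with double bonds at C7-C6 and C4-C9 and a single bond at C6-C4. C7 is a bare methylene end and C6 bears one hydrogen. C4 bears a methoxy group. C9 bears one hydrogen and the tether, which runs through a methylene, an oxygen and a second methylene to C3. The other part is the double bond C3-C8: C3 bears one hydrogen and the tether, and C8 bears one hydrogen and a second methoxy group. C7 bonds to C8 and C9 bonds to C3, so the chain closes on itself. C6-C4 rises to a double bond. C7-C6, C4-C9 and C8-C3 each drop to a single bond. The product has two new rings that share the new C9-C3 bond: a six-membered ring of carbon atoms and a five-membered ring that holds the tether's oxygen. The methoxy group on C4 now stands on the ring's double bond, and C8, C3 and C9 are stereocentres as drawn. Barriers from the reactant at its lowest located minimum, in electronic energy, in the gas phase, on geometries optimised at B3LYP-D3(BJ)/def2-SVP. 33.6 kcal/mol at B3LYP/def2-SVP, 27.2 kcal/mol at B3LYP-D3(BJ)/def2-SVP: this step's barrier moves by -6.4 kcal/mol between the two. That move has a median of -7.3 kcal/mol in its class (329 steps computed alike) and runs from -9.0 kcal/mol to -4.6 kcal/mol in eight of ten: this step lies inside that span. Add the class's median to a barrier at B3LYP/def2-SVP: in eight of ten or more of these steps the sum lay within 2.7 kcal/mol of the barrier at B3LYP-D3(BJ)/def2-SVP; on a next step of the class allow for as much. Tried on this step: 26.3 kcal/mol expected, 27.2 kcal/mol found at B3LYP-D3(BJ)/def2-SVP: off by 0.9 kcal/mol, inside the allowance.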